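Let us put the fork on the board. The same two molecules enter every path: the diene `Cl/[CH:1]=[CH:4]/[CH:8]=[CH2:6]`, with chlorine on C1 and a methylene end at C6, and the enone `C[C:5]1=[CH:3]CCC1=O`, a five-membered ring in which C5 bears the methyl group and sits next to the carbonyl carbon, while C3 carries a hydrogen. What differs is which end of the diene meets which carbon of the enone, and by which approach, endo or exo.

In the two ortho paths the new bonds are C6-C3 and C1-C5, so the chlorine-bearing carbon ends up beside the quaternary carbon, as in `C[C@:5]12C(=O)CC[C@H:3]1[CH2:6][CH:8]=[CH:4][C@@H:1]2Cl` for exo ortho and `C[C@:5]12C(=O)CC[C@H:3]1[CH2:6][CH:8]=[CH:4][C@H:1]2Cl` for endo ortho. In the two meta paths C6-C5 and C1-C3 form, and we draw `C[C@@:5]12[CH2:6][CH:8]=[CH:4][C@@H:1](Cl)[C@@H:3]1CCC2=O` for exo meta and `C[C@:5]12[CH2:6][CH:8]=[CH:4][C@@H:1](Cl)[C@H:3]1CCC2=O` for endo meta. In each case the reacting atoms form a ring of six atoms at the transition state, and C8-C4 rises to a double bond in the product, while C1-C4, C6-C8 and C3-C5 drop to single bonds.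

Our questions, then. How far apart are the two forming bonds at each saddle point? How far have they come? How high is each barrier from the common zero? Do the product energies separate the paths?

We begin with exo ortho and look at the distances: C6-C3 at the transition state of the exo ortho path, 2.06 Å, is shorter than C1-C5, 2.49 Å. To speak of progress we need a convention: the bond orders are of Wiberg's kind, in the IAO basis, at B3LYP-D3(BJ)/def2-SVP. By that yardstick, at the transition state of the exo ortho path, C6-C3 is further along than C1-C5, and the optimised structure has a synchronicity of 0.69 at the transition state of the exo ortho path.

Next exo meta, where the chlorine-bearing end now meets C3. Here C1-C3 at the transition state of the exo meta path, 2.16 Å, is shorter than C6-C5, 2.33 Å, and we note a synchronicity of 0.87 at the transition state of the exo meta path.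

Endo meta makes the same two bonds by the other approach. In this geometry C6-C5 at the transition state of the endo meta path, 2.35 Å, is longer than C1-C3, 2.13 Å, with a synchronicity of 0.82 at the transition state of the endo meta path.

Finally endo ortho, where C6-C3 at the transition state of the endo ortho path, 2.03 Å, is shorter than C1-C5, 2.55 Å. On progress, at the transition state of the endo ortho path, C1-C5 is less advanced than C6-C3, and the saddle point shows a synchronicity of 0.63 at the transition state of the endo ortho path.

Where along the reaction do these saddle points lie? Computed bond orders say that the transition state is early in all four paths. For exo ortho, for instance, the two forming bonds have made 36% of their change in bond order on average at the transition state of the exo ortho path.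

Now the energies, and a word on bookkeeping: unless something else is named, an energy here is an electronic energy at ωB97M-V/def2-TZVP on geometries from B3LYP-D3(BJ)/def2-SVP in the gas phase, and a barrier is counted from the separated molecules. Exo ortho has a barrier of 22.3 kcal/mol in electronic energy above the separated molecules at ωB97M-V/def2-TZVP//B3LYP-D3(BJ)/def2-SVP in the gas phase on the exo ortho path. Exo meta comes to a barrier of 22.0 kcal/mol in electronic energy above the separated molecules at ωB97M-V/def2-TZVP//B3LYP-D3(BJ)/def2-SVP in the gas phase on the exo meta path. Endo meta shows a barrier of 20.9 kcal/mol in electronic energy above the separated molecules at ωB97M-V/def2-TZVP//B3LYP-D3(BJ)/def2-SVP in the gas phase on the endo meta path. Endo ortho has a barrier of 21.1 kcal/mol in electronic energy above the separated molecules at ωB97M-V/def2-TZVP//B3LYP-D3(BJ)/def2-SVP in the gas phase on the endo ortho path. Across the four we find a range of 1.4 kcal/mol between the lowest and the highest value of the barrier in electronic energy above the separated molecules at ωB97M-V/def2-TZVP//B3LYP-D3(BJ)/def2-SVP in the gas phase in the series.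

What does the approach do within one regiochemistry? For the meta pair, from the endo meta path to the exo meta path the barrier in electronic energy above the separated molecules at ωB97M-V/def2-TZVP//B3LYP-D3(BJ)/def2-SVP in the gas phase goes up by 1.1 kcal/mol, from 20.9 kcal/mol to 22.0 kcal/mol. For the ortho pair, the barrier in electronic energy above the separated molecules at ωB97M-V/def2-TZVP//B3LYP-D3(BJ)/def2-SVP in the gas phase on the endo ortho path, 21.1 kcal/mol, is lower than that on the exo ortho path, 22.3 kcal/mol.

And the products? The calculation orders them thus, in rising order of the reaction energy in electronic energy between the separate, relaxed molecules of the two sides at ωB97M-V/def2-TZVP//B3LYP-D3(BJ)/def2-SVP in the gas phase: the endo meta path, -40.4 kcal/mol, and the exo meta path, -40.4 kcal/mol, about the same; the endo ortho path, -38.5 kcal/mol, and the exo ortho path, -38.1 kcal/mol, about the same.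

That leaves the two endo paths side by side: the barrier in electronic energy above the separated molecules at ωB97M-V/def2-TZVP//B3LYP-D3(BJ)/def2-SVP in the gas phase of the endo ortho path and that of the endo meta path lie 0.2 kcal/mol apart, which counts as about the same. As for a verdict, the endo meta path and the endo ortho path lie too close to name a winner.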